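`C[C:6]1=[CH:3][CH:4]=[CH:7]CC1.C[C:8]#[C:9]C#N>>C[C@:6]12CC[C@H:7]([CH:4]=[CH:3]1)[C:9](C#N)=[C:8]2C`

`N#C[C:6]1=[CH:3][CH:4]=[CH:7]CC1.C[C:8]#[C:9]C#N>>C[C:8]1=[C:9](C#N)[C@@H:7]2CC[C@@:6]1(C#N)[CH:3]=[CH:4]2`

The pair shown is made of two reactions of a single class: from left to right as drawn, a Diels-Alder reaction with an alkyne as the dienophile each time.

Common to the methyl member and the cyano member is the left-hand partner `C[C:8]#[C:9]C#N`, an alkyne with the triple bond C8-C9, a methyl group on C8 and a cyano group on C9. Beside it stands a six-membered ring with two double bonds, C6-C3 and C4-C7, joined through C3-C4 and closed by two methylene carbons between C7 and C6. The right-hand side of each reaction is one bicyclic molecule with C6 and C7 as bridgeheads, connected by three bridges: C3 and C4, C8 and C9, and the two methylene carbons. It has two bonds that the left-hand side lacks, C6-C8 and C7-C9. In the ring, C6-C3 drops to a single bond, as does C4-C7, and C3-C4 rises to a double bond. The triple bond C8-C9 is gone, and a double bond stands between those atoms. One group separates the two reactions: the group on C6, a methyl group in the methyl member and a cyano group in the cyano member. C6 is itself an atom whose bonds change. On the left-hand side the group stands on a doubly bonded ring carbon; on the right-hand side it stands on the bridgehead C6, bonded to C8, C3 and a methylene carbon.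

A difference of 1.0 kcal/mol or less is too close to call; above that, the lower reaction energy is the more negative or less positive one; one definition serves both members: right-hand side less left-hand side, taken between the separate, relaxed molecules of the two sides; the four reaction energies are computed at B3LYP-D3(BJ)/def2-SVP for the gas phase; the structures of reactants and products were optimised once, at B3LYP-D3(BJ)/def2-SVP, and their harmonic frequencies come from that level too; each free energy is that of ideal gases at 1 atm and 298.15 K; two molecules end as one in both reactions: translation and rotation are given up for vibration, a loss of entropy that the free energy counts and the electronic energy does not.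

The methyl member has a reaction energy of -48.5 kcal/mol in electronic energy, the cyano member one of -44.4 kcal/mol: a difference of 4.1 kcal/mol, and the methyl member lies lower.

The reaction energies in free energy are -30.4 kcal/mol (the methyl member) and -27.0 kcal/mol (the cyano member): a difference of 3.4 kcal/mol, and the methyl member lies lower.

The difference, the cyano member's reaction energy less the methyl member's, is itself a reaction energy: that of a formal exchange, the cyano member's reaction run forwards and the methyl member's run backwards.

From electronic energy to free energy, +18.1 kcal/mol is the shift of the methyl member's reaction energy and +17.4 kcal/mol that of the cyano member's; the difference reads +4.1 kcal/mol in electronic energy and +3.4 kcal/mol in free energy and so changes by 0.7 kcal/mol.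

The count for this class covers 67 pairs built from 89 reactions: a reaction energy shifts by 16.5 kcal/mol in the median, a difference by 0.4 kcal/mol (sizes only); eight in ten differences change by 0.6 kcal/mol at most; 53 pairs can be ranked in electronic energy, and in free energy the ranking is unchanged in 51, reversed in none and lost, as too close, in 2; this pair is part of that count.

For one more pair from the class, take the difference in free energy to be its value in electronic energy: within 0.6 kcal/mol of that value eight times out of ten; of the 53 ranked pairs the ranking survives in 51; the 0.4 kcal/mol of a difference compares with 16.5 kcal/mol for a reaction energy on its own: at least double; agreement between the two settings is counted; the accuracy of the harmonic treatment is a separate matter.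

In this pair the difference changes by 0.7 kcal/mol, outside the rule's 0.6 kcal/mol; in electronic energy as in free energy, the lower reaction energy belongs to the methyl member.

How often such an estimate holds was counted on some computed cases of the class; for further cases it may hold less often.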